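`Clc1c[c:3]([N:6]=[N+:1]=[N-:7])[n:2]cn1>>Clc1c[c:3]2[n:6][n:1][n:7][n:2]2cn1`

`c1c[c:3]([N:6]=[N+:1]=[N-:7])[n:2]cn1>>c1c[c:3]2[n:6][n:1][n:7][n:2]2cn1`

The pair shown is made of two reactions of a single class: each time, from left to right as drawn, an azide-tetrazole ring closure.

The single change between the two structures is one substituent: the chloro member carries a chlorine atom on a ring carbon where the hydrogen member carries a hydrogen atom. On the left-hand side of each reaction stands a six-membered ring with two ring nitrogens and an azide chain. C3 carries that chain, bonded through N6, which is joined to N1, and N1 is joined to the terminal N7; N2 is the ring nitrogen bonded to C3. On the right-hand side stands a fused bicycle, in which a five-membered tetrazole ring of one carbon and four nitrogens shares an edge with the six-membered ring. The new bond in both reactions is N2-N7, and it closes the tetrazole ring. No bond between two atoms is lost as drawn. The formal charges drawn on N1 and N7 on the left-hand side are gone on the right-hand side. On both sides the changed group stands on an unlabelled carbon that is bonded to none of the labelled atoms: one unlabelled ring carbon separates it from C3, and two unlabelled ring atoms separate it from N2.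

Either member's reaction energy is a difference between the reactant and the product, each at its lowest located minimum: right-hand side less left-hand side; a difference of 1.0 kcal/mol or less is too close to call; above that, the lower reaction energy is the more negative or less positive one; the reaction energies compared are electronic ones, for the gas phase; the structures of reactants and products were optimised once, at B3LYP-D3(BJ)/def2-SVP, and both levels use them.

The chloro member's reaction energy at B3LYP/def2-SVP amounts to 7.2 kcal/mol, the hydrogen member's to 4.7 kcal/mol: the hydrogen member is lower in reaction energy by 2.5 kcal/mol.

Taken at B3LYP-D3(BJ)/def2-SVP, the reaction energy is 6.4 kcal/mol in the chloro member's case and 4.0 kcal/mol in the hydrogen member's: the hydrogen member is lower in reaction energy by 2.4 kcal/mol.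

The difference, the hydrogen member's reaction energy less the chloro member's, is itself a reaction energy: that of a formal exchange, the hydrogen member's reaction run forwards and the chloro member's run backwards.

The step from B3LYP/def2-SVP to B3LYP-D3(BJ)/def2-SVP changes the reaction energy of the chloro member by -0.8 kcal/mol and that of the hydrogen member by -0.7 kcal/mol; that takes the difference from -2.5 kcal/mol to -2.4 kcal/mol: a change of 0.1 kcal/mol.

From 391 reactions of this class 447 pairs were formed and counted: a reaction energy shifts by 0.7 kcal/mol in the median, a difference by 0.1 kcal/mol (sizes only); eight in ten differences change by 0.1 kcal/mol at most; of 166 pairs with a lower member at B3LYP/def2-SVP, that member is still the lower at B3LYP-D3(BJ)/def2-SVP in 159, the other one in none, and the call is too close in 7; the pairs counted for the class include this pair.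

If a further pair from the class is to be judged, estimate the difference at B3LYP-D3(BJ)/def2-SVP by the one at B3LYP/def2-SVP; eight times out of ten the two lie within 0.1 kcal/mol; the lower member stays the lower in 159 of 166 pairs that can be ranked; single reaction energies are shifted at least twice as much, 0.7 kcal/mol against 0.1 kcal/mol in the median; whether either level is right in itself, these counts do not say.

Held against that rule, this pair's difference changes by 0.1 kcal/mol, within the rule's 0.1 kcal/mol; at B3LYP/def2-SVP as at B3LYP-D3(BJ)/def2-SVP, the lower reaction energy belongs to the hydrogen member.

How often such an estimate holds was counted on some computed cases of the class; for further cases it may hold less often.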